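Read the groups off the drawing first, `C=[C:4]([O:1]C)/[C:7](N)=[CH:2]\N>>C=[C:4]=[C:7](N)[C@@H:2](N)[O:1]C`: a methoxy group sits on C4, an amino group on C7, and a second amino group on C2. A class here gathers steps in which the same bonds change; in this step a carbon-oxygen bond forms, a carbon-oxygen bond breaks, a carbon-carbon single bond becomes a double bond and a carbon-carbon double bond becomes a single bond; its fellow members are steps that start from one molecule, from two public data sets, recomputed here. In the steps of one class the same bonds change and the same ones share an atom; the members have at most 10 non-hydrogen atoms. The starting molecule is an open-chain diene of four carbons: a methylene end is double-bonded to C4, C4 is joined by a single bond to C7, and C7 is double-bonded to C2. C2 also carries one hydrogen. The oxygen of the methoxy group is O1. In the step the methoxy group shifts along the chain from C4 to C2, across C7. The bond C4-O1 breaks and C2-O1 forms. C7-C2 drops to a single bond, and C4-C7 rises to a double bond. At the saddle point the reacting atoms O1, C4, C7 and C2 form a ring of four atoms. The product is an allene: C4 now has double bonds to the methylene carbon and to C7, and C2 is a stereocentre bearing hydrogen, the amino group, the methoxy group and C7. Barriers from the minimum at the reactant end of the path, in electronic energy, in the gas phase, on geometries optimised at B3LYP-D3(BJ)/def2-SVP. 72.5 kcal/mol at B3LYP-D3(BJ)/def2-SVP, 73.5 kcal/mol at ωB97M-V/def2-TZVP: this step's barrier moves by +1.0 kcal/mol between the two. Over 302 steps of the class, computed alike, that change has a median of +0.7 kcal/mol; its middle eight tenths run from -1.5 kcal/mol to +4.4 kcal/mol: this step lies inside that span. The class moves by +0.7 kcal/mol in the median, by less than its allowance; on a single step the median may help or not; what carries over to a next step computed alike is the barrier at B3LYP-D3(BJ)/def2-SVP plus the class's median, with an allowance of 3.7 kcal/mol, as an estimate of the barrier at ωB97M-V/def2-TZVP: of the steps counted, eight of ten or more bear that out. This step's own barriers, 72.5 kcal/mol at B3LYP-D3(BJ)/def2-SVP and 73.5 kcal/mol at ωB97M-V/def2-TZVP, differ by 1.0 kcal/mol; the sum with the median, 73.2 kcal/mol, is 0.3 kcal/mol off, within the allowance. This step is one of the 302 steps counted.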